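`C1CC1[N+:8](=[CH2:3])[O-:9].N#CC[C:4]#[CH:6]>>N#CC[C:4]1=[CH:6][O:9][N:8](C2CC2)[CH2:3]1`

`C1CC1[N+:8](=[CH2:3])[O-:9].FC(F)[C:4]#[CH:6]>>FC(F)[C:4]1=[CH:6][O:9][N:8](C2CC2)[CH2:3]1`

The two reactions drawn here belong to one class: read from left to right, each is a 1,3-dipolar cycloaddition of a nitrone to an alkyne.

The cyanomethyl member and the difluoromethyl member share one nitrone: a methylene carbon, C3, double-bonded to a positively charged nitrogen, N8, which also bears the negatively charged oxygen O9 and a cyclopropyl group. They also share a terminal alkyne unit, in which C4 is triple-bonded to C6 and C6 carries a hydrogen. Two bonds form in each reaction, C3-C4 and O9-C6. C3-N8 drops to a single bond, and C4-C6 becomes a double bond. No bond is drawn as breaking: every atom of the two reactants stands in the one product. The single change lies in the substituent on C4. In the cyanomethyl member it is a methylene carbon carrying a cyano group; in the difluoromethyl member it is a carbon carrying two fluorine atoms and a hydrogen. This group sits directly on C4, an atom of the new bond C3-C4, and none of its own atoms takes part in a bond that forms. Each product is a neutral ring of five atoms, running O9, N8, C3, C4, C6, with the cyclopropyl group on N8 and the varied group on C4.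

Gaps of 1.0 kcal/mol or less are left uncalled; every barrier below is computed at B3LYP-D3(BJ)/def2-SVP in the gas phase; a barrier means, for both members, the height above the separated molecules; both kinds of energy rest on the geometries computed at B3LYP-D3(BJ)/def2-SVP, and the harmonic frequencies are computed there too; a free energy here means 298.15 K and an ideal gas at 1 atm for every molecule; the free energy, unlike the electronic energy, counts that two separate molecules give up free motion to reach one saddle point. In electronic energy the barrier is 7.5 kcal/mol for the cyanomethyl member and 5.1 kcal/mol for the difluoromethyl member; between the two lies a gap of 2.4 kcal/mol, the difluoromethyl member being the lower. In free energy the calculation gives 20.7 kcal/mol for the cyanomethyl member and 17.8 kcal/mol for the difluoromethyl member: the two lie 2.9 kcal/mol apart, and the difluoromethyl member has the lower barrier. The barriers move by +13.2 kcal/mol for the cyanomethyl member and by +12.7 kcal/mol for the difluoromethyl member between electronic energy and free energy; the gap, the difluoromethyl member's barrier less the cyanomethyl member's, goes from -2.4 kcal/mol to -2.9 kcal/mol: a move of 0.5 kcal/mol. For the 264 pairs counted in this class, which 272 reactions make up, the same change of the kind of energy moves a barrier by 13.4 kcal/mol in the median and a pair's gap by 0.5 kcal/mol, sizes without sign; eight of ten gaps move by 0.9 kcal/mol or less; 181 of the pairs have a gap that is called in electronic energy: in free energy the order is kept in 162 of these, turned round in none and too close to call in 19; the count takes in this pair too. When a further pair of the class is taken up, the estimate of the gap in free energy is the gap in electronic energy, to within 0.9 kcal/mol in eight cases of ten; a single barrier is another matter: its median move, 13.4 kcal/mol, is at least twice the gap's, 0.5 kcal/mol; none of these numbers says how accurate the harmonic treatment is. The gap of this pair moves by 0.5 kcal/mol, which lies within the 0.9 kcal/mol that covers eight cases of ten; the pair's order holds: the difluoromethyl member has the lower barrier in electronic energy and in free energy.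

How often such an estimate holds was counted on some computed cases of the class; for further cases it may hold less often.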